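Across `N#CC[CH2:2][c:5]1[n:8][o:9][c:1](=O)[o:7]1>>N#CC[CH2:2][N:8]=[C:5]=[O:7].O=[C:1]=[O:9]`, one bond has to form, C2-N8, and three have to break: C2-C5, N8-O9 and C1-O7.

The step drawn here, read from left to right, is a loss of carbon dioxide from a dioxazolone to an isocyanate (the Lossen type).

What stands on the left? One molecule, `N#CC[CH2:2][c:5]1[n:8][o:9][c:1](=O)[o:7]1`, whose five-membered ring runs from C5 through N8, O9, C1 and O7 back to C5.

What sits at the reacting atoms? C5 carries C2 outside the ring, and C2 is a methylene carbon that bears a second methylene with the cyano group at its end. C1 carries a carbonyl oxygen outside the ring. N8 bears no hydrogen and no substituent.

What stands on the right? Two molecules: the isocyanate `N#CCCN=C=O` and carbon dioxide `O=C=O`.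

Which ring atoms belong to which molecule? The two breaks within the ring divide it into two fragments. C5, N8 and O7 belong to the isocyanate, while C1 and O9 belong to carbon dioxide, along with the carbonyl oxygen.

Where does the chain stand on the right? It is attached at N8 through C2, and the isocyanate group reads N8, C5, O7 from there.

What becomes of the oxygens that lose a ring bond? C5-O7 rises to a double bond. O9-C1 rises to a double bond as well.

Each reaction energy is the difference between the separate, relaxed molecules of the two sides: what the product side has, less what the reactant side has; energies, geometries and harmonic frequencies alike come from B3LYP-D3(BJ)/def2-SVP, gas phase; throughout this class one molecule becomes two.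

The electronic reaction energy of this step, -40.9 kcal/mol, becomes -43.3 kcal/mol with zero-point energy: the correction amounts to -2.4 kcal/mol.

Zero-point energy is what vibrations hold even at absolute zero; where one molecule splits, some of its vibrations turn into translation and rotation of the two parts, which takes from the product side's zero-point energy.

Leaving the class aside and counting all 8,144 computed steps in which one molecule becomes two, none larger than 24 non-hydrogen atoms, the median of the corrections is -3.8 kcal/mol and four in five fall between -5.0 kcal/mol and -2.4 kcal/mol; a step of an unknown class can go by this: take 3.8 kcal/mol off its electronic reaction energy, give or take 1.4 kcal/mol.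

Among 256 counted steps of this class the median correction is -2.6 kcal/mol; -2.8 kcal/mol to -2.5 kcal/mol holds four in five; the step told here stands over that range.

Knowing the class sharpens the estimate: take 2.6 kcal/mol off the electronic reaction energy of a further step to reach the one with zero-point energy, margin 0.2 kcal/mol (how far that range reaches from its median); both margins are on the correction between the two kinds of energy, neither on the level's own error.

The coarser rule, worked on this step, gives -44.7 kcal/mol where the calculation has -43.3 kcal/mol: 1.4 kcal/mol apart, inside the coarser rule's margin of 1.4 kcal/mol.

With the class known, -40.9 kcal/mol less 2.6 kcal/mol comes to -43.5 kcal/mol, which leaves 0.2 kcal/mol to the computed -43.3 kcal/mol, inside the class's margin of 0.2 kcal/mol; here the class's rule comes nearer; since the class's margin is the longer side of the class's range, a step beyond the end nearer the median can still lie inside that margin.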